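`[C@H]12C[C@H](C1(C)C)[C@H]([C@H](NCc1scc([C:5](=[CH2:3])C)c1)C2)C.[C:6](F)(F)F`

One bond has to be made, C3-C6, and none is drawn as breaking: `[C@H]12C[C@H](C1(C)C)[C@H]([C@H](NCc1scc([C:5](=[CH2:3])C)c1)C2)C.[C:6](F)(F)F>>[C:6]([CH2:3][C:5](c1csc(CN[C@@H]2C[C@@H]3C([C@H]([C@H]2C)C3)(C)C)c1)C)(F)(F)F`. The drawing shows an attack of a carbon radical at the methylene carbon of a vinyl arene. In the same step, C3-C5 becomes a single bond. The substrate holds that double bond: C3 is the methylene carbon and bears only hydrogens, while C5 bears a methyl group and the sulfur ring. That ring has five atoms, and a methylene link joins it to a secondary amine on a bridged ring system. The incoming partner is the trifluoromethyl radical, with the unpaired electron on C6 between its three fluorines. In the drawn product, the unpaired electron sits on C5, next to the sulfur ring and the methyl group.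

Two questions about geometry come first. How far apart are C3 and C6 at the saddle point? And how much has C3-C5 stretched there? The computation finds C3-C6 of length 2.62 Å at the saddle point, beside C3-C5 at 1.34 Å in the transition structure. The alkene itself has a C3-C5 length of 1.33 Å at the path's start. The saturated chain has a C3-C5 separation of 1.50 Å at the path's end, beside C3-C6 of length 1.51 Å at the end of the path.

Now the energies: how high does the barrier lie, and where does the step finish? The origin of the energies and geometries is a neural network potential named OrbMol v2. Here, the zero is the complex of both partners, in gas-phase electronic energy. The computation finds a 1.9 kcal/mol barrier. Next comes a reaction energy of -44.5 kcal/mol between the path's two minima. The start is one located arrangement of the partners, in one conformer, which need not be the lowest. The potential imitates ωB97M-V in def2-TZVPD.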